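As drawn, the reactant `C[C:1](=O)[C:6](C)(C)[C:3]1=C[CH2:2]1` is a ketone whose carbonyl carbon C1 bears a methyl group and is bonded to the quaternary carbon C6. C6 carries two methyl groups and is attached to C3, an alkene carbon of a three-membered ring. The ring is completed by a second alkene carbon and by the methylene carbon C2. The product `C[C:1](=O)[CH2:2]C=[C:3]=[C:6](C)C` is an open chain in which C3 is the central carbon of an allene, C6 with its two methyl groups is one terminus, and C2 lies between the acetyl group and the other allene terminus.

Setting the two drawings side by side gives the bookkeeping. The ring bond C2-C3 breaks. The bond C1-C6 breaks as well. A new bond C2-C1 forms, so that the acetyl group is found on the former ring methylene. The bond C6-C3 rises to a double bond. The four atoms C1, C6, C3 and C2 make up a ring of four at the transition state.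

A forecaster who saw only the structures pictured the step as a shift of the acetyl group from C6 to C2, coupled to the opening of the ring. It reasoned that the two methyl groups on C6 would weaken the bond to C1. It also reasoned that C6 should readily take up the developing double bond to C3. On that reasoning C1-C6 was expected to be stretched well beyond a normal single bond at the saddle point, while C2-C1 was expected to be long there and the less advanced of the two. The forecaster thought the acetyl group a good migrating unit, because its carbonyl group could stabilise a carbon bound to both partners. Since the opening of the small ring should also favour the product, it expected a moderate barrier for a shift of this type.

What does the geometry of the saddle point look like? The calculation gives lengths of 2.00 Å for C2-C3 and 1.79 Å for C1-C6 and 2.07 Å for C2-C1 at the transition state. On the breaking bond of the acetyl group: the forecast of 2.00 Å for C1-C6 was 0.21 Å too long. On the forming bond: the forecast of 2.30 Å for C2-C1 was 0.23 Å too long.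

Lengths of bonds of different type say only so much about how far each has changed, and bond orders are the next thing to ask for. Throughout, by bond order is meant the Wiberg bond order in the IAO basis, by charge the IAO charge, at B3LYP-D3(BJ)/def2-SVP on the data set's geometries. For the ring bond the calculation finds that C2-C3 has made 71% of its change in bond order at the transition state. For the two bonds to the acetyl carbon, C1-C6 has made 36% of its change in bond order, and C2-C1 has made 47% of its change in bond order. Between the ring bond and the bond to the quaternary carbon, at the transition state, C1-C6 is less advanced than C2-C3, and likewise at the transition state, C2-C3 is further along than C2-C1. On the two bonds to C1: the blind forecast that C1-C6 would be further along than C2-C1 at the transition state has the numbers leaning against it: the changes in bond order put C2-C1 ahead, though the lead is not wide enough on every measure for a firm call. The fourth bond of the ring shows a bond order of 1.21 for C6-C3 at the transition state. As to where the saddle point lies between the two sides, the three forming and breaking bonds have made 51% of their change in bond order on average, and the saddle point is central.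

How is charge spread over the migrating carbon and its receiving partner? The calculation gives a charge of 0.36 e on C1 at the transition state and a charge of -0.34 e on C2.

The energies come next, and here energies are given in electronic energy at B3LYP-D3/TZVP in the gas phase, unless something else is named, and a barrier is counted from the reactant as the data set optimised it on its own. The RGD1 data set gives the energies, at B3LYP-D3/TZVP; ours, on the set's geometries, are the bond orders and charges, at B3LYP-D3(BJ)/def2-SVP; the set assigned the saddle point to this reaction with a trained classifier, and it reports no path followed from it at a DFT level. The data set lists this step in the opposite direction: the side told here as the reactant is the one that it lists as the product, and the barrier told here is counted from the data set's own energies of the saddle point and of that side. The limits of what is shown about the assignment of the saddle point are those just named.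

How high is the climb? The calculation gives a 54.6 kcal/mol barrier in electronic energy at B3LYP-D3/TZVP in the gas phase (above the reactant as the data set optimised it on its own). On this height: the blind forecast of 30.0 kcal/mol for the barrier in electronic energy at B3LYP-D3/TZVP in the gas phase (above the reactant as the data set optimised it on its own) was 24.6 kcal/mol too low. The comparison of the two sides comes out as a -24.9 kcal/mol reaction energy in electronic energy at B3LYP-D3/TZVP in the gas phase (between the molecules of the two sides, each as the data set optimised it on its own). For the way back, from the allene to the three-membered ring, the calculation gives a 79.5 kcal/mol reverse barrier in electronic energy at B3LYP-D3/TZVP in the gas phase (above the product as the data set optimised it on its own).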